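`O=[C:7]1[CH2:9][CH:1]=[CH:4][CH2:2][O:6]1`

How does a 4-methylphenyl group on C1 change the loss of carbon dioxide from this six-membered lactone?

Let us begin with the drawings and take it slowly. The hydrogen member is `O=[C:7]1[CH2:9][CH:1]=[CH:4][CH2:2][O:6]1` and the 4-methylphenyl member is `Cc1ccc([C:1]2=[CH:4][CH2:2][O:6][C:7](=O)[CH2:9]2)cc1`. Each ring holds six atoms: C1, C4, C2, O6, C7 and C9. C7 is the carbonyl carbon, bonded to O6 and C9, and C1-C4 is the ring double bond. The two members differ only in the group on C1: hydrogen in one, 4-methylphenyl in the other.

Now read the reaction itself. C9-C7 and C2-O6 break. O6-C7 rises to a double bond in the carbon dioxide that leaves. C9-C1 and C4-C2 each rise to a double bond, and C1-C4 drops to a single bond. The group therefore sits directly on a reacting atom, one whose bonds change order, and that atom is bonded to C9.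

From these structures alone, the forecaster reasoned that the barrier would depend mainly on the stabilisation of the forming diene. The forecaster expected the aryl ring to stabilise the reactant somewhat through conjugation with the C1-C4 double bond. It reasoned that the transition state should gain slightly more from the ring as double-bond character grew along C9-C1. It concluded that the 4-methylphenyl member should have the lower barrier by a modest margin.

Barriers are counted from the reactant at its lowest located minimum; unless something else is named they are given in electronic energy, in the gas phase, at ωB97M-V/def2-TZVP//B3LYP-D3(BJ)/def2-SVP. The blind forecast that the 4-methylphenyl member would have the lower barrier holds: the barrier in electronic energy above the reactant at its lowest located minimum at ωB97M-V/def2-TZVP//B3LYP-D3(BJ)/def2-SVP in the gas phase for the hydrogen member, 45.4 kcal/mol, is higher than that for the 4-methylphenyl member, 43.6 kcal/mol. On the margin itself, the blind forecast of 1.5 kcal/mol for the gap by which the 4-methylphenyl member would lie below the other, both barriers taken in electronic energy above the reactant at its lowest located minimum at ωB97M-V/def2-TZVP//B3LYP-D3(BJ)/def2-SVP in the gas phase, came out 0.3 kcal/mol too small, which counts as a hit. Going from one member to the other, the barrier in electronic energy above the reactant at its lowest located minimum at ωB97M-V/def2-TZVP//B3LYP-D3(BJ)/def2-SVP in the gas phase of the 4-methylphenyl member lies 1.8 kcal/mol below that of the hydrogen member.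

Next, let us look inside the two transition states. The bond orders are of Wiberg's kind, in the IAO basis, at B3LYP-D3(BJ)/def2-SVP. The group stands on C1, and C1 is bonded to C9. The bond to ask about next is C9-C7. At this bond, C9-C7 at the transition state of the 4-methylphenyl member, 1.73 Å, is shorter than that bond at the transition state of the hydrogen member, 1.79 Å. In terms of bond order, the share of its change in bond order that C9-C7 has made at the transition state of the 4-methylphenyl member, 32%, is smaller than that at the transition state of the hydrogen member, 38%.

The other bond that breaks is C2-O6, with C4 standing between C2 and C1. Here, the share of its change in bond order that C2-O6 has made at the transition state of the hydrogen member, 69%, and that at the transition state of the 4-methylphenyl member, 72%, are about the same.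

Now compare the two breaking bonds within each member. C2-O6 is further along than C9-C7 at the transition state of the 4-methylphenyl member, and C2-O6 is further along than C9-C7 at the transition state of the hydrogen member. Along the path as a whole, the transition state is central in both members. For the end of the step, with the diene and carbon dioxide apart, the reaction energy in electronic energy between the separate, relaxed molecules of the two sides at ωB97M-V/def2-TZVP//B3LYP-D3(BJ)/def2-SVP in the gas phase for the 4-methylphenyl member, 3.1 kcal/mol, is higher than that for the hydrogen member, 1.0 kcal/mol.

One distance at the transition states still awaits us. For the length of the carbon-oxygen bond, C2-O6 at the transition state of the hydrogen member, 2.16 Å, is shorter than that bond at the transition state of the 4-methylphenyl member, 2.23 Å. How does the barrier go with the C2-O6 distance at the transition state?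

In this pair the lower barrier in electronic energy above the reactant at its lowest located minimum at ωB97M-V/def2-TZVP//B3LYP-D3(BJ)/def2-SVP in the gas phase goes with the longer C2-O6 distance at the transition state.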